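Student: How close can somebody get to the barrier and the saddle-point geometry of this isopropyl shift with nothing but the drawn structures?

Take stock of what the forecaster could see. It had the reactant `C[CH:7](C)[N+:1](C)(C)/C=[C-:3]/N`, the product `C[CH:7](C)/[C:3](N)=C\[N:1](C)C`, the list of changing bonds, and the name of the method and the medium. It saw nothing that the calculation produced. The drawings themselves say this much. In the reactant the isopropyl carbon C7 is bonded to N1, which carries a formal positive charge, two methyl groups and a vinyl carbon. That vinyl carbon is double-bonded to C3, which carries a formal negative charge and an amino group. In the product C7 is bonded to C3, and both formal charges are gone. C7-N1 breaks and C7-C3 forms. The reacting atoms close a ring of four atoms at the transition state.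

Now the reasoning. The forecaster reasoned that a reactant with separated charges in the gas phase should be high in energy. It reasoned that the neutral product should lie far below it. From that drop the forecaster concluded that the transition state would resemble the reactant, that the bond to nitrogen would be only somewhat stretched, and that the new carbon-carbon bond would still be long. On the height of the barrier the forecaster argued from two sides. The four-membered arrangement was expected to keep the barrier from being very small. The cancelling of the charges and the large release of energy should, the forecaster thought, keep it moderate. The forecaster also assumed that the two methyl groups on C7 would stabilise some positive character on the migrating carbon.

We turn to the calculation, geometry before anything else. The saddle point shows lengths of 2.45 Å for C7-C3 and 2.12 Å for C7-N1 at the transition state. To judge how far the bonds have changed we need a convention: bond orders are Wiberg bond orders in the IAO basis and charges are IAO charges, at B3LYP-D3(BJ)/def2-SVP on the data set's geometries. With that, the calculation gives C7-C3 with a bond order of 0.35 at the transition state and C7-N1 with a bond order of 0.41. Expressed as shares of the change: C7-C3 stands at 35% of its change in bond order, and C7-N1 stands at 56% of its change in bond order. For the pair, the two forming and breaking bonds have made 46% of their change in bond order on average. The migrating carbon appears as C7 with a charge of 0.03 e, beside C3 with a charge of -0.16 e and N1 with a charge of -0.07 e.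

For the energies, a word on conventions: what follows is electronic energy at B3LYP-D3/TZVP in the gas phase wherever nothing else is named, with each barrier counted from the reactant as the data set optimised it on its own. Bond orders and charges are ours, at B3LYP-D3(BJ)/def2-SVP on the geometries of the RGD1 data set; the energies are that set's own, at B3LYP-D3/TZVP; the set assigned the saddle point to this reaction with a trained classifier, and it reports no path followed from it at a DFT level. The calculation gives a barrier in electronic energy at B3LYP-D3/TZVP in the gas phase (above the reactant as the data set optimised it on its own) that comes to 30.9 kcal/mol. For the two sides it gives a reaction energy of -62.9 kcal/mol in electronic energy at B3LYP-D3/TZVP in the gas phase (between the molecules of the two sides, each as the data set optimised it on its own). The way back has a 93.7 kcal/mol reverse barrier in electronic energy at B3LYP-D3/TZVP in the gas phase (above the product as the data set optimised it on its own).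

Now item by item. On the forming bond: the blind forecast of 2.30 Å for C7-C3 at the transition state came out 0.15 Å too short, which counts as a hit. On the breaking bond: the forecast of 2.05 Å for C7-N1 came out 0.07 Å too short, which counts as a hit. On the position of the saddle point: the blind forecast that the transition state would be early does not hold: the saddle point is central. On the barrier: the blind forecast of 26.0 kcal/mol for the barrier in electronic energy at B3LYP-D3/TZVP in the gas phase (above the reactant as the data set optimised it on its own) came out 4.9 kcal/mol too low.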